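At the reactant end of the path stand two partners, and as drawn no bond joins them. The step under discussion is `CC(=O)/[CH:6]=[N+:9](/C)[O-:2].C1COC(C[C:5]#[CH:7])O1>>CC(=O)[C@H:6]1[N:9](C)[O:2][CH:7]=[C:5]1CC1OCCO1`. In `CC(=O)/[CH:6]=[N+:9](/C)[O-:2]`, C6 carries a carbonyl group and is double-bonded to N9. N9 bears a formal positive charge and a methyl group, and O2, attached to N9, bears a formal negative charge. In `C1COC(C[C:5]#[CH:7])O1`, C5 and C7 are joined by a triple bond. C7 is the terminal carbon and carries one hydrogen, while C5 carries a methylene group leading to a ring that holds two oxygen atoms.

The step drawn here, read from left to right, is a 1,3-dipolar cycloaddition of a nitrone to an alkyne.

Two bonds form, C6-C5 and O2-C7. C6-N9, double as drawn in the reactant, is single in the product, and C5-C7, triple as drawn, is double there. What the drawing cannot show is how these changes are spaced along the path, so the discussion needs a common setting. Throughout, the setting, unless another is named: electronic energy, B3LYP-D3(BJ)/def2-SVP, the gas phase, with a barrier measured from the complex of the two partners. In addition, by bond order is meant the Wiberg bond order in the IAO basis.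

Where does the transition state lie? The transition state comes at 42% of the stretch of the path in which the bonds change. The atoms to watch there are C6, C5, O2 and C7. At 42% of the stretch of the path in which the bonds change, the electronic energy at B3LYP-D3(BJ)/def2-SVP in the gas phase is 17.3 kcal/mol above the complex of the two partners, with C6-C5 at 2.25 Å (bond order 0.31), O2-C7 at 2.00 Å (0.38). The reacting atoms form a ring of five atoms at this saddle point, and its shape is s-trans: the non-reacting carbonyl group on C6 has its oxygen on the side of its bond to C6 away from the double bond C6-N9.

The climb to this saddle point comes out as a barrier of 17.3 kcal/mol in electronic energy above the complex of the two partners at B3LYP-D3(BJ)/def2-SVP in the gas phase. Beside it stands a barrier of 19.9 kcal/mol in electronic energy above the complex of the two partners at ωB97M-V/def2-TZVP//B3LYP-D3(BJ)/def2-SVP in the gas phase.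

How far have the forming bonds come at this saddle point? The two forming bonds have made 33% of their change in bond order at the transition state, on average: by that measure (under 40% early, over 60% late) it is early; where it lies on the way, in per cent of the stretch, is another measure. Does either of them stand further on than its partner there? At the transition state, O2-C7 and C6-C5 are about equally far along.

And along the whole stretch, do the bonds change together or one after the other? Along the path O2-C7 and C6-C5 change together. At what point does each reach the midpoint of its change? C6-C5 has made half of its change by 55% of the stretch of the path in which the bonds change, and O2-C7 has made half of its change by 54% of that stretch. The path has a single stage.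

The bonds to read next are again C6-C5 and O2-C7. At 97% of the stretch of the path in which the bonds change, the electronic energy at B3LYP-D3(BJ)/def2-SVP in the gas phase is 26.9 kcal/mol below the complex of the two partners, with C6-C5 at 1.61 Å (bond order 0.91), O2-C7 at 1.42 Å (1.01). At 97% of that stretch the path is not yet at its end: the energy there lies 10.8 kcal/mol above the minimum at the product end of the path. The calculation gives a -37.7 kcal/mol reaction energy in electronic energy between the minima at the two ends of the path at B3LYP-D3(BJ)/def2-SVP in the gas phase.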